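`N#C[C:6]1=[CH:1][CH:5]=[CH:4]C1.FC(F)(F)[CH:9]=[O:7]`

The bonds change within a ring of six atoms at the saddle point: C6, C1, C5 and C4 of the diene `N#CC1=CC=CC1`, and O7 and C9 of the aldehyde `O=CC(F)(F)F`. With labels, the step is `N#C[C:6]1=[CH:1][CH:5]=[CH:4]C1.FC(F)(F)[CH:9]=[O:7]>>N#C[C@@:6]12C[C@@H:4]([CH:5]=[CH:1]1)[O:7][C@H:9]2C(F)(F)F`. C6 carries the cyano group and is joined to C1 by a double bond; C5 and C4 hold the second double bond of the five-membered carbocycle, whose remaining member is a methylene group. C9 carries the trifluoromethyl group and is doubly bonded to O7. Two bonds form: C6-C9 is a new bond between the cyano-bearing carbon and the aldehyde carbon, and C4-O7 is a new bond between the other diene terminus and the oxygen. C6-C1 drops to a single bond, as does C5-C4, while C1-C5 rises to a double bond. C9-O7 drops to a single bond. The product `N#C[C@:6]12[CH:1]=[CH:5][C@H:4](C1)[O:7][C@H:9]2C(F)(F)F` is bicyclic, with the methylene group as a bridge between C6 and C4, and the approach is endo.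

The saddle point and the minima on both sides were optimised at B3LYP-D3(BJ)/def2-SVP; every other level enters as a single point on those geometries. How high is the barrier at the level of the geometries? What do the two other levels give for the same step, and how do the reaction energies come out? By convention, the level is B3LYP-D3(BJ)/def2-SVP in the gas phase and the energies are given in electronic energy, unless something else is named; a barrier is counted from the separated molecules.

For the barriers, with the saddle point and the minima on both sides kept as optimised at B3LYP-D3(BJ)/def2-SVP, the barrier in electronic energy above the separated molecules in the gas phase comes to 11.3 kcal/mol at B3LYP-D3(BJ)/def2-SVP, 15.5 kcal/mol at M06-2X/def2-TZVP and 8.3 kcal/mol at PBE0-D3(BJ)/def2-SVP.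

The reaction energies come next. The level of the geometries yields a reaction energy in electronic energy between the separate, relaxed molecules of the two sides at B3LYP-D3(BJ)/def2-SVP in the gas phase that comes to -11.1 kcal/mol. The second level has a reaction energy in electronic energy between the separate, relaxed molecules of the two sides at M06-2X/def2-TZVP//B3LYP-D3(BJ)/def2-SVP in the gas phase that comes to -12.9 kcal/mol. The third level has a reaction energy in electronic energy between the separate, relaxed molecules of the two sides at PBE0-D3(BJ)/def2-SVP//B3LYP-D3(BJ)/def2-SVP in the gas phase that comes to -19.4 kcal/mol.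

The shifts against the level of the geometries are taken in the same order. In electronic energy in the gas phase, the change from B3LYP-D3(BJ)/def2-SVP to M06-2X/def2-TZVP//B3LYP-D3(BJ)/def2-SVP raises the barrier, counted from the separated molecules, by 4.2 kcal/mol. In electronic energy in the gas phase, the change from B3LYP-D3(BJ)/def2-SVP to PBE0-D3(BJ)/def2-SVP//B3LYP-D3(BJ)/def2-SVP lowers the barrier, counted from the separated molecules, by 3.0 kcal/mol.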